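What can I read off this step from its structures, and what do I carry over to a further step of the same class?

Start with the groups at the reacting atoms, and read them off the drawing: `C[N-:3][N+:2]#[C:6]C(F)(F)F.C1CC1[CH:4]=[CH2:1]>>C[N:3]1[N:2]=[C:6](C(F)(F)F)[CH2:1][C@H:4]1C1CC1`. As drawn, from left to right, this step is a 1,3-dipolar cycloaddition of a nitrile imine to an alkene. On the left stands the nitrile imine `C[N-:3][N+:2]#[C:6]C(F)(F)F`. N3 carries a methyl group and the formal negative charge. N2, next to it, carries the formal positive charge and is drawn with a triple bond to C6, and C6 bears the trifluoromethyl group. Its partner is the alkene `[CH2:1]=[CH:4]C1CC1`. There, C4 carries a cyclopropyl group and one hydrogen, and C1 is the methylene end of the double bond.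

On the right stands `C[N:3]1[N:2]=[C:6](C(F)(F)F)[CH2:1][C@H:4]1C1CC1`, a neutral molecule. Its new ring has five atoms. The ring runs N3, N2, C6, C1, C4. Two bonds are new: C6-C1 joins the carbon bearing the trifluoromethyl group to the methylene end, and N3-C4 joins the methylated nitrogen to the carbon bearing the cyclopropyl group. C1-C4 drops to a single bond. C6-N2, drawn triple on the left, is drawn double on the right. Both formal charges are gone, and C4 is drawn as a stereocentre.

All energies are electronic energies in the gas phase; one set of geometries, optimised at B3LYP-D3(BJ)/def2-SVP, serves both levels; reaction energies are differences between the separate, relaxed molecules of the two sides. The reaction energy of this step is -63.7 kcal/mol at B3LYP/def2-SVP, -71.1 kcal/mol at B3LYP-D3(BJ)/def2-SVP; that is a shift of -7.4 kcal/mol. Among the 323 steps counted for this class, the median shift is -7.1 kcal/mol and eight of ten fall between -9.2 kcal/mol and -5.6 kcal/mol; this step, one of those counted, lies inside that span. With a further step of this class in hand, its reaction energy at B3LYP/def2-SVP less 7.1 kcal/mol stands for the one at B3LYP-D3(BJ)/def2-SVP, allowing 2.1 kcal/mol (how far the span above reaches from its median); what the margin covers is the shift's spread among the counted steps, not the error of either level. On this step: -63.7 kcal/mol less 7.1 kcal/mol gives -70.8 kcal/mol; at B3LYP-D3(BJ)/def2-SVP the calculation gives -71.1 kcal/mol, a gap of 0.3 kcal/mol, inside the margin.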